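How high is the barrier when an iron pincer complex hands its hydride to a ketone? Here is the step as I have it on my desk, the iron pincer complex and the fluorinated ketone on the left and their products on the right: `C=C[C@H]1C[C:4](=[O:3])c2cc(F)ccc2N1C(=O)OC.[FeH2:7]<-1<-2(<-[P](C(C)C)(C(C)C)CC[NH:5]2CC[P:6]1(C(C)C)C(C)C)<-[C-]#[O+]>>C=C[C@H]1C[C@@H:4]([O-:3])c2cc(F)ccc2N1C(=O)OC.[FeH+:7]<-1<-2(<-[C-]#[O+])<-[P:6](C(C)C)(C(C)C)CC[NH:5]1CC[P]2(C(C)C)C(C)C`

The step is the shift of a hydride from a pincer complex of iron to a carbonyl group, as far as the ion pair. Look first at the metal. At the start Fe7 bears carbon monoxide and an amine pincer with two diisopropylphosphino arms. Fe7 also carries H7a and H7b as hydrides, and N5 carries H5. An arrow in the drawing is a bond whose two electrons come from the ligand. Geometries and energies stem from the neural network potential OrbMol v2. Now the partner: C4 and O3 form the ketone, in a six-membered ring fused to a fluorinated benzene ring, and the ring nitrogen carries a methyl carbamate while the carbon beside it carries a vinyl group. At the start the two drawn molecules lie together as a single complex. In the drawing C4-H7a forms while Fe7-H7a breaks. The complex was taken as a singlet at all three points.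

The forecaster was given the structures, the type of step, the method and a remark on the start, but no number. The forecaster reasoned that the hydrides H7a and H7b, opposite each other on Fe7, each weakened the other's bond, which left H7a very ready to go, and that the strong phosphine donors added further electron push while the carbon monoxide, roughly perpendicular to that axis, mattered less for H7a than the opposite hydride did. It expected H5 on N5 to hydrogen-bond to O3, polarising the carbonyl at the start and later holding the developing alkoxide, and it reasoned that the transfer would be outer-sphere and concerted with that growing contact, without proton transfer. It judged that C4, an aryl ketone carbon, would lose some conjugation and meet mild hindrance from the ring and its neighbouring substituent, yet that the fluorine and the carbamate-bearing ring would help carry the alkoxide, and it settled on a modest barrier. It weighed the cost of parting charges against a tight ion pair, held by the contact from H5 to O3 and by electrostatic attraction, noted an open site opposite H7b that was only partly made up, and expected a slightly uphill step. It further reasoned that such a step would place the saddle point somewhat late in geometry, with the bond from iron to the hydride well stretched and the new bond to carbon still long.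

OrbMol v2 aims to copy ωB97M-V/def2-TZVPD; a small network taught at this level on like steps corrected its electronic energies. Zero-point energy is left out of the electronic energies, and a hydrogen moves in this step. Barriers are counted from the starting minimum, in gas-phase electronic energy. The hydride crosses a 3.4 kcal/mol barrier. One conformer and arrangement of the partners was followed, and a lower one is not ruled out. The second minimum sits 2.2 kcal/mol below the first. For the barrier the forecast stood at 10.0 kcal/mol, 6.6 kcal/mol too high. For end minus start the forecast came to 4.0 kcal/mol, 6.2 kcal/mol too high.

The geometry of the moving hydrogen comes next. C4-H7a is 1.68 Å at the saddle, and at the saddle point Fe7-H7a comes to 1.69 Å. The forecast of 1.58 Å for C4-H7a in the transition state was 0.10 Å too short, and for Fe7-H7a at the transition state the forecast was 1.72 Å, 0.03 Å too long. The amine and the carbonyl come after that. O3···H5 is 1.73 Å in the transition state, and N5-H5 is 1.03 Å at the saddle point. O3-C4 is 1.25 Å in the transition state. The other contacts on iron complete the picture. At the transition state Fe7-H7b is 1.53 Å, and Fe7-N5 is 2.07 Å at the transition state. At the saddle point Fe7-P6 measures 2.22 Å. H5 stays on N5, and at the end it holds O3 in an ion pair, and its own move was not followed. At the end H7a still bridges to Fe7, though no bond is drawn. Bond lengths at the start and the end are left out, as too few were checked.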